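`Br[C:4]([CH:6]=[CH2:3])=[CH2:9].c1coc([CH:7]=[S:8])n1`

Two new bonds have to be made, C9-C7 and C3-S8, in `Br[C:4]([CH:6]=[CH2:3])=[CH2:9].c1coc([CH:7]=[S:8])n1>>Br[C:4]1=[CH:6][CH2:3][S:8][C@H:7](c2ncco2)[CH2:9]1`. No bond breaks outright in the drawing. C9-C4 drops to a single bond. C6-C3 drops to a single bond. C7-S8 drops to a single bond. C4-C6 rises to a double bond. Bromine stays on C4 throughout. The five-membered ring with its oxygen and nitrogen stays on C7. C3 and C9 are the two ends of the diene. C7 and S8 are the carbon and the sulfur of the thiocarbonyl group. That settles who bonds to whom.

As drawn, from left to right, this step is a hetero-Diels-Alder reaction of a diene with a thiocarbonyl compound.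

Now the saddle point. There the reacting atoms form a ring of six atoms, and the shape is endo. That saddle point and the minima on both sides were optimised at B3LYP-D3(BJ)/def2-SVP, and every other level is a single point on those geometries. So I have open questions. How high is the saddle point? Which way does each shift go on leaving the geometry's own level, and by how much? I fix my reference now: the setting, unless another is named: electronic energy, B3LYP-D3(BJ)/def2-SVP, the gas phase, with a barrier measured from the separated molecules.

I take the shifts before any barrier, one level at a time. Going from B3LYP-D3(BJ)/def2-SVP to M06-2X/def2-TZVP//B3LYP-D3(BJ)/def2-SVP, in electronic energy in the gas phase, raises the barrier, counted from the separated molecules, by 5.0 kcal/mol. I note that and go on to the remaining level. Going from B3LYP-D3(BJ)/def2-SVP to ωB97X-D/def2-TZVP//B3LYP-D3(BJ)/def2-SVP, in electronic energy in the gas phase, raises the barrier, counted from the separated molecules, by 7.2 kcal/mol.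

Now the barriers themselves, in the same order, opening with the geometry's own level. Level after level on the same structures (the saddle point and the minima on both sides, from B3LYP-D3(BJ)/def2-SVP), the barrier in electronic energy above the separated molecules in the gas phase reads 1.8 kcal/mol at B3LYP-D3(BJ)/def2-SVP, 6.8 kcal/mol at M06-2X/def2-TZVP and 9.0 kcal/mol at ωB97X-D/def2-TZVP.

Next I look at the far end of the step. Where does the product lie against the reactants? I write down a -40.7 kcal/mol reaction energy at B3LYP-D3(BJ)/def2-SVP in the gas phase, in electronic energy, between the separate, relaxed molecules of the two sides. The next single point brings a -42.0 kcal/mol reaction energy at M06-2X/def2-TZVP//B3LYP-D3(BJ)/def2-SVP in the gas phase, in electronic energy, between the separate, relaxed molecules of the two sides. The remaining one brings a -42.8 kcal/mol reaction energy at ωB97X-D/def2-TZVP//B3LYP-D3(BJ)/def2-SVP in the gas phase, in electronic energy, between the separate, relaxed molecules of the two sides.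

One question is still open. So far each barrier starts from the separated molecules. What does the count look like from the complex of the two partners? Here I note a barrier of 6.6 kcal/mol at B3LYP-D3(BJ)/def2-SVP in the gas phase, in electronic energy, above the complex of the two partners. Counted from the complex of the two partners the barrier in electronic energy at B3LYP-D3(BJ)/def2-SVP in the gas phase is 4.8 kcal/mol higher than counted from the separated molecules. The depth of the complex is no sharp number here: in a double-zeta basis close partners borrow each other's basis functions, and that lowers both the complex and the transition state by a few kcal/mol against the separated molecules.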